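`CC[CH:1]([NH:5][CH3:6])[N:2](C)C`

Begin with a ring of four atoms: at the saddle point of this step the reacting atoms C1, N2, C6 and N5 form it, carbon and nitrogen in turn. You read the whole reaction as `CC[CH:1]([NH:5][CH3:6])[N:2](C)C>>C[N:2](C)[CH3:6].[H]/[N:5]=[CH:1]\CC`. This step is classed by the bonds that change in it: a carbon-nitrogen bond forms, two carbon-nitrogen bonds break and a carbon-nitrogen single bond becomes a double bond; the other members are steps that start from one molecule, taken from a public data set and computed anew, that share this pattern. For the class it counts which bonds change and which of them share an atom, nothing else in the molecule; no member has more than 10 non-hydrogen atoms. What do you start from? One neutral molecule, in which C1 carries an ethyl group, a hydrogen and two nitrogen atoms. One of those nitrogens, N5, carries a hydrogen and the methyl carbon C6; the other, N2, carries two methyl groups of its own. Which bonds change? All four sides of the ring. The methyl carbon C6 changes partner: N5-C6 breaks and C6-N2 forms. At C1, the C1-N2 bond breaks in the same step, and C1-N5 rises to a double bond. What do you have at the end? Two neutral molecules. One is trimethylamine, in which N2 now bears C6 as its third methyl group. The other is an imine of three carbons, new in its double bond between C1 and N5: C1 bears the ethyl group and a hydrogen, and N5 bears a hydrogen.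

Both barriers count from the minimum at the reactant end of the path, at B3LYP-D3(BJ)/def2-SVP in the gas phase, with geometries and harmonic frequencies of that level; in this class one molecule passes through the saddle point. To the electronic barrier is added the change in zero-point energy, the energy that a molecule's vibrations keep even at absolute zero. The electronic barrier of this step, 87.3 kcal/mol, becomes 83.8 kcal/mol with zero-point energy: the correction amounts to -3.5 kcal/mol. Four in five of 156 counted steps of the class show a correction from -3.6 kcal/mol to -1.6 kcal/mol, median -2.5 kcal/mol; this step's correction lies inside that range. On a further step of the class take 2.5 kcal/mol off the electronic barrier and keep a margin of 1.1 kcal/mol: that held in at least four of five counted steps. What the median correction gives here, 84.8 kcal/mol, misses the computed 83.8 kcal/mol by 1.0 kcal/mol: inside the margin.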